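The methyl member: `Clc1cccc([C:2]([CH:9]=[C:4]=[O:3])=[O:6])c1.C[C:7]#[CH:8]>>C[c:7]1[o:6][c:2](-c2cccc(Cl)c2)[cH:9][c:4](=[O:3])[cH:8]1`. The methoxy member: `Clc1cccc([C:2]([CH:9]=[C:4]=[O:3])=[O:6])c1.CO[C:7]#[CH:8]>>CO[c:7]1[o:6][c:2](-c2cccc(Cl)c2)[cH:9][c:4](=[O:3])[cH:8]1`. One class holds both reactions shown: taken from left to right as drawn, either one is a [4+2] cycloaddition of an alpha-oxoketene with an alkyne to a 4H-pyran-4-one.

Same in both, note to self: one left-hand molecule is the chlorophenyl compound, with the aryl ring on C2, C2 double-bonded to O6 and singly bonded to C9, C9 double-bonded to C4, and C4 double-bonded to O3. The other left-hand molecule is a terminal alkyne, C7 triple-bonded to C8, with a hydrogen on C8. The right-hand side of each is one molecule, a six-membered ring running O6, C2, C9, C4, C8, C7, with O3 outside the ring on C4 and the aryl ring on C2. New on the right: O6-C7 and C4-C8, the two bonds that close the ring. Nothing drawn is gone outright. With the ring written in alternating form, O6-C2 drops to a single bond, C9-C4 drops to a single bond, and C2-C9 rises to a double bond. C7-C8 is triple on the left-hand side and double on the right-hand side.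

The one changed group sits on C7: a methyl group in the methyl member, a methoxy group, bound through its oxygen, in the methoxy member. That puts it on an atom whose bonds change, on both sides: at the substituted end of the alkyne on the left, and on the ring carbon bonded to O6 and C8 on the right.

A reaction energy is, for both members, the difference between the separate, relaxed molecules of the two sides, left-hand side subtracted from right-hand side; the four reaction energies are computed at B3LYP-D3(BJ)/def2-SVP for the gas phase; lower means further towards the negative; at 1.0 kcal/mol or less apart, two reaction energies are too close to call; reactants and products keep the structures optimised at B3LYP-D3(BJ)/def2-SVP, where their harmonic frequencies are computed as well; in the free energies the temperature is 298.15 K and each molecule is an ideal gas at 1 atm; two molecules end as one in both reactions: translation and rotation are given up for vibration, a loss of entropy that the free energy counts and the electronic energy does not. In electronic energy, -63.7 kcal/mol is computed as the reaction energy of the methyl member, -75.8 kcal/mol as that of the methoxy member: the methoxy member is lower in reaction energy by 12.1 kcal/mol. Taken in free energy, the reaction energy is -46.0 kcal/mol in the methyl member's case and -56.3 kcal/mol in the methoxy member's; the difference comes to 10.3 kcal/mol, and the lower value belongs to the methoxy member. The methoxy member's reaction energy less the methyl member's equals the energy of an exchange on paper, in which the methoxy member's reaction runs forwards and the methyl member's backwards. The step from electronic energy to free energy changes the reaction energy of the methyl member by +17.7 kcal/mol and that of the methoxy member by +19.5 kcal/mol; that takes the difference from -12.1 kcal/mol to -10.3 kcal/mol: a change of 1.8 kcal/mol. From 229 reactions of this class 333 pairs were formed and counted: the median shift of a reaction energy is 18.8 kcal/mol in size, the median change of a difference 0.5 kcal/mol; eight in ten differences change by 1.1 kcal/mol or less; a lower member can be named in electronic energy in 217 pairs: in free energy the same member is lower in 201, the other in none, and the call is too close in 16; that count includes this pair. Looking ahead to the next pair of this class, the difference in free energy can be put equal to the one in electronic energy, a rule that is off by 1.1 kcal/mol or less eight times out of ten; in 201 of the 217 ranked pairs the lower member stays the same; the 0.5 kcal/mol of a difference compares with 18.8 kcal/mol for a reaction energy on its own: at least double; whether the harmonic treatment is right in itself, these counts do not say. The rule, applied to this pair, misses by 1.8 kcal/mol, outside the 1.1 kcal/mol allowed; in electronic energy as in free energy, the lower reaction energy belongs to the methoxy member.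

How often such an estimate holds was counted on some computed cases of the class; for further cases it may hold less often.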